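`Br[C@H:5]1[CH:1]=[CH:3][O:2]1`

The bonds to make and to break all lie among O2, C3, C1 and C5, and the drawing names them: `Br[C@H:5]1[CH:1]=[CH:3][O:2]1>>Br/[CH:5]=[CH:1]/[CH:3]=[O:2]`. The step drawn here, read from left to right, is a four-electron ring opening of a 2H-oxete.

The reactant, `Br[C@H:5]1[CH:1]=[CH:3][O:2]1`, is a four-membered ring of three carbons and one oxygen, and bromine is the one other heavy atom in the molecule. O2 is the ring oxygen and carries two single bonds, one to C3 and one to C5. C3 and C1 share the one double bond of the ring, and each of them bears one hydrogen. That makes O2 the oxygen of an enol ether on the C3 side. C5 is the saturated carbon of the ring, bonded to C1 and to O2, and it carries bromine and one hydrogen. C5 is a stereocentre, drawn as a single enantiomer.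

No two atoms that stand apart in the reactant are joined in the product. O2-C5 breaks, and that opens the ring. It is the one bond lost, and the other three changes are changes of bond order along the chain that remains. O2-C3 rises to a double bond. C3-C1 drops to a single bond. C1-C5 rises to a double bond. Bromine stays on C5, and every hydrogen stays on its carbon.

What is new in `[O:2]=[CH:3]/[CH:1]=[CH:5]/Br` is the open chain, with an aldehyde at C3 and a vinyl bromide at C5, drawn as the E alkene. The stereocentre of the reactant is gone.

B3LYP-D3(BJ)/def2-SVP, gas phase, for energies, geometries and harmonic frequencies alike; in this class one molecule passes through the saddle point, and both barriers count from the reactant at its lowest located minimum. Added here is the change in zero-point energy, the energy that a molecule's vibrations keep even at absolute zero. A correction of -1.4 kcal/mol leads from 19.3 kcal/mol in electronic energy to 17.9 kcal/mol with zero-point energy. In the 212 reactions counted for this class the median correction is -1.8 kcal/mol, four in five from -2.0 kcal/mol to -1.3 kcal/mol. Among these reactions a correction of -1.8 kcal/mol brought the electronic barrier to the one with zero-point energy, within a margin of 0.5 kcal/mol, in at least four cases in five. What the median correction gives here, 17.5 kcal/mol, misses the computed 17.9 kcal/mol by 0.4 kcal/mol: inside the margin.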